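Start with what the forecaster could see, and what it could see nothing of. It had the two drawn molecules, the product, the bonds that change and the shape given for the saddle point. It had no energy, no length and no bond order from any calculation. You are in the same position for the next few minutes.

Who are the players? Partner A is `N#C[c:1]1[cH:9][cH:2]o[cH:4]1`, which bears C1, C2, C4 and C9, and partner B is `[CH2:8]=[CH:3]/C(N)=[O+]/[B-](F)(F)F`, which bears C3 and C8. In partner A, C1 carries the cyano group, and C2 and C4 are the two ring carbons next to the ring oxygen. In partner B, C8 is the methylene end and C3 carries the amide carbon, whose oxygen is bound to boron. The whole change is `N#C[c:1]1[cH:9][cH:2]o[cH:4]1.N/C(=[O+]\[B-](F)(F)F)[CH:3]=[CH2:8]>>N#C[C:1]1=[CH:9][C@H:2]2O[C@@H:4]1[CH2:8][C@H:3]2/C(N)=[O+]/[B-](F)(F)F`. C2-C3 forms and C4-C8 forms, and the reacting atoms make a ring of six at the transition state, endo, with the amide carbonyl group s-cis to the C3-C8 double bond and the boron anti.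

What did the forecaster make of this? The forecaster reasoned that boron on the amide oxygen polarises partner B and leaves C8 as its electrophilic end. It expected the contact at C8 to be the closer one at the saddle point, and it expected the contact at C3 to stay longer. The forecaster thought that the cyano group weakens partner A as a nucleophile, so the barrier should go up and the two lengths should stay apart to a moderate degree only. The forecaster judged the cyano group next to C4 to be the electronically poorer placement, which it expected to add to the barrier. The forecaster assumed that the reaction releases only a small amount of energy, so the transition state should be central.

Now the geometry. How long is the contact at the amide-bearing carbon? The optimised saddle point has C2-C3 at 2.56 Å at the transition state. On that distance, the forecast of 2.50 Å for C2-C3 came out 0.06 Å too short, which counts as a hit. And the contact at the methylene end? There the same structure shows C4-C8 at 1.86 Å. The forecast of 2.12 Å for C4-C8 came out 0.26 Å too long.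

How far have the two bonds come? You need a convention for that question: the charges are IAO charges and the bond orders are of Wiberg's kind, in the IAO basis, at B3LYP-D3(BJ)/def2-SVP. In these terms C2-C3 has made 24% of its change in bond order at the transition state, and C4-C8 has made 62% of its change in bond order. Next to these stands the mean: on average the two forming bonds stand at 43% of their change in bond order. As to where the saddle point lies on the path, the blind forecast that the transition state would be central holds: this is a central transition state.

That leaves the energy. A word on bookkeeping comes ahead of it: unless something else is named, an energy here is an electronic energy with zero-point energy at ωB97M-V/def2-TZVP on geometries from B3LYP-D3(BJ)/def2-SVP in the gas phase, and a barrier is counted from the complex of the two partners. What does it cost to bend the two molecules into shape? Here the 18.1 kcal/mol of electronic energy to distort partner A, the 15.2 kcal/mol of electronic energy to distort partner B and the electronic interaction energy of -24.9 kcal/mol between them add up to the barrier of 8.4 kcal/mol in electronic energy above the separated molecules at B3LYP-D3(BJ)/def2-SVP in the gas phase. How high is the climb from the complex? The calculation arrives at a barrier in electronic energy with zero-point energy above the complex of the two partners at ωB97M-V/def2-TZVP//B3LYP-D3(BJ)/def2-SVP in the gas phase that comes to 22.6 kcal/mol. For the height of the climb, the blind forecast of 15.0 kcal/mol for the barrier in electronic energy with zero-point energy above the complex of the two partners at ωB97M-V/def2-TZVP//B3LYP-D3(BJ)/def2-SVP in the gas phase came out 7.6 kcal/mol too low.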